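`[CH2:1]=[O+:9][O-:5].CC(=O)O[CH:6]=[C:2](C)C>>CC(=O)O[C@@H:6]1[CH2:1][O:9][O:5][C:2]1(C)C`

`[CH2:1]=[O+:9][O-:5].C[C:2](C)=[CH:6]C=O>>C[C:2]1(C)[O:5][O:9][CH2:1][C@@H:6]1C=O`

The two reactions shown share their class: either one, taken from left to right as drawn, is a 1,3-dipolar cycloaddition of a carbonyl oxide to an alkene.

One group is swapped between the two reactions: on C6 the acetoxy member carries an acetoxy group, joined through an oxygen atom, and the formyl member carries a formyl group, joined through its carbonyl carbon. The left-hand side of each reaction holds two molecules. One is the carbonyl oxide, with C1 doubly bonded to O9, a positive charge on O9 and a negative charge on O5. The other is the alkene, with its double bond between C6 and C2. The right-hand side of each reaction holds one molecule, built on a five-membered ring of three carbons and two oxygens. Going round that ring, the atoms are C6, C1, O9, O5 and C2. In both reactions, C1-C6 and O5-C2 are the new bonds. C1-O9 drops to a single bond, C6-C2 drops to a single bond, and the charges on O9 and O5 are gone. The swapped group stands directly on an atom whose bonds change: on the left-hand side on the alkene carbon C6, next to C2, and on the right-hand side on the ring carbon C6, between C1 and C2.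

Neither the kind of energy nor the medium changes: each number is an electronic reaction energy in the gas phase; a reaction energy is, for both members, the difference between the separate, relaxed molecules of the two sides, left-hand side subtracted from right-hand side; which member has the lower, that is the more negative, reaction energy is said only for differences above 1.0 kcal/mol; the same structures, those optimised at B3LYP-D3(BJ)/def2-SVP, are used at both levels.

The acetoxy member's reaction energy at M06-2X/def2-TZVP amounts to -73.4 kcal/mol, the formyl member's to -69.8 kcal/mol; the two differ by 3.6 kcal/mol, with the acetoxy member the lower.

The reaction energies at ωB97M-V/def2-TZVP are -74.0 kcal/mol (the acetoxy member) and -69.8 kcal/mol (the formyl member); the difference comes to 4.2 kcal/mol, and the lower value belongs to the acetoxy member.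

The difference, the formyl member's reaction energy less the acetoxy member's, is itself a reaction energy: that of a formal exchange, the formyl member's reaction run forwards and the acetoxy member's run backwards.

Putting ωB97M-V/def2-TZVP in place of M06-2X/def2-TZVP shifts the acetoxy member's reaction energy by -0.6 kcal/mol and the formyl member's by 0.0 kcal/mol; that takes the difference from +3.6 kcal/mol to +4.2 kcal/mol: a change of 0.6 kcal/mol.

From 175 reactions of this class 196 pairs were formed and counted: a reaction energy shifts by 0.3 kcal/mol in the median, a difference by 0.3 kcal/mol (sizes only); eight in ten differences change by 0.5 kcal/mol at most; of 128 pairs with a lower member at M06-2X/def2-TZVP, that member is still the lower at ωB97M-V/def2-TZVP in 121, the other one in none, and the call is too close in 7; that count includes this pair.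

If the pair is a new one of this class, take the difference at ωB97M-V/def2-TZVP to be its value at M06-2X/def2-TZVP: within 0.5 kcal/mol of that value eight times out of ten; the ranking is kept in 121 of 128 ranked pairs; single reaction energies are shifted no more than differences in this class: 0.3 kcal/mol against 0.3 kcal/mol in the median; whether either level is right in itself, these counts do not say.

This pair: a change of 0.6 kcal/mol in the difference, outside the 0.5 kcal/mol that covers eight pairs in ten; and the acetoxy member keeps the lower reaction energy from M06-2X/def2-TZVP to ωB97M-V/def2-TZVP.

How often such an estimate holds was counted on some computed cases of the class; for further cases it may hold less often.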